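In `COC(=O)[CH:6]=[C:5](C)C.C[C:9](=[O:8])[O:10][OH:1]>>COC(=O)[C@@H:6]1[C:5](C)(C)[O:1]1.C[C:9]([OH:8])=[O:10]` the bonds to make are C6-O1, C5-O1 and H1-O8, and the bonds to break are O1-H1 and O1-O10. As drawn, from left to right, this step is an epoxidation of an alkene by a peracid (the Prilezhaev reaction).

The alkene partner is `COC(=O)[CH:6]=[C:5](C)C`, a methyl ester whose carbon-carbon double bond joins C6 to C5. C6 carries the ester group, attached through its carbonyl carbon, and one hydrogen. C5 carries two methyl groups and no hydrogen. As drawn, the two ends of the alkene differ: one is bonded to a carbonyl carbon, the other to two methyl carbons.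

The peracid is `C[C:9](=[O:8])[O:10][OH:1]`, peracetic acid. C9 bears a methyl group, a double bond to O8 and a single bond to O10. O10 is bonded to O1, and O1 carries H1. The oxygen that passes to the alkene is O1, the outer oxygen of the peroxide link. Both new carbon-oxygen bonds, C6-O1 and C5-O1, end on this one atom. H1 leaves O1 and goes to O8, the carbonyl oxygen of the same molecule.

C6-C5 drops to a single bond. C9-O8 drops to a single bond, and O10-C9 rises to a double bond. The ester group and the methyl groups take part in no bond change, and all four species are drawn neutral.

New in `COC(=O)[C@H:6]1[O:1][C:5]1(C)C` is a three-membered ring of C6, C5 and O1, an epoxide. C6 now bears O1, the ester group and its hydrogen, and it is the one stereocentre drawn. C5 bears O1 and the two methyl groups. The other product, `C[C:9](=[O:10])[OH:8]`, is acetic acid, with the former H1 on O8.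

Geometries from B3LYP-D3(BJ)/def2-SVP; on them electronic energies in the gas phase, barriers from the separated molecules. From B3LYP-D3(BJ)/def2-SVP to ωB97M-V/def2-TZVP this step's barrier goes from 12.6 kcal/mol to 24.2 kcal/mol: by +11.6 kcal/mol. The 149 steps of its class computed alike show +12.4 kcal/mol in the median for that change, eight of ten between +10.9 kcal/mol and +13.4 kcal/mol: this step lies inside that span. In eight of ten or more of these steps the class's median, added to the barrier at B3LYP-D3(BJ)/def2-SVP, gave the barrier at ωB97M-V/def2-TZVP to within 1.5 kcal/mol: on a next step of the class computed alike allow for that much. This step's own sum, 25.0 kcal/mol, misses its barrier at ωB97M-V/def2-TZVP by 0.8 kcal/mol: within the allowance.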